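`FC(F)(F)[C:6]([CH:8]=[CH2:9])=[CH2:7].Fc1cc(F)cc(C[CH:2]=[O:1])c1`

What does exchanging the bromo group on C6 of the diene for a trifluoromethyl group do to the barrier of this ring closure, and to its transition state?

The trifluoromethyl member is drawn here with its reacting atoms labelled: `FC(F)(F)[C:6]([CH:8]=[CH2:9])=[CH2:7].Fc1cc(F)cc(C[CH:2]=[O:1])c1>>Fc1cc(F)cc(C[C@@H:2]2[CH2:9][CH:8]=[C:6](C(F)(F)F)[CH2:7][O:1]2)c1`. The bromo member is the same reaction with the other group on C6: `Br[C:6]([CH:8]=[CH2:9])=[CH2:7].Fc1cc(F)cc(C[CH:2]=[O:1])c1>>Fc1cc(F)cc(C[C@@H:2]2[CH2:9][CH:8]=[C:6](Br)[CH2:7][O:1]2)c1`. The aldehyde partner, `[O:1]=[CH:2]Cc1cc(F)cc(F)c1`, is identical in both reactions. It offers its carbon C2 and its oxygen O1, and a methylene link joins C2 to a difluorophenyl ring. In the diene, C7 and C9 are the two methylene ends, and C6 and C8 are the inner carbons.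

Reading the drawings from left to right, C9-C2 forms and C7-O1 forms. The ring that closes runs through O1, C2, C9, C8, C6 and C7: five carbons and one oxygen. C2-O1 drops to a single bond, C9-C8 and C6-C7 drop to single bonds, and C8-C6 rises to a double bond. The varied group stays on C6 throughout and ends up on the ring, at that new double bond.

Where does the change sit relative to all this? C6 belongs to neither forming bond. It is bonded directly to C7, one end of C7-O1, and it stands two bonds away from C9, one end of C9-C2.

Three questions are open. How high is the barrier with each group? What happens at C7-O1, the new bond beside the group? And what happens at C9-C2, the new bond on the other side of the ring?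

For the energies, the setting, unless another is named: electronic energy, ωB97M-V/def2-TZVP//B3LYP-D3(BJ)/def2-SVP, the gas phase, with a barrier measured from the separated molecules. The members are compared by their exo transition states, and the endo ones are left out. In the calculation, going from the bromo member to the trifluoromethyl member lowers the barrier in electronic energy above the separated molecules at ωB97M-V/def2-TZVP//B3LYP-D3(BJ)/def2-SVP in the gas phase by 2.7 kcal/mol, from 25.4 kcal/mol to 22.7 kcal/mol.

Now the two transition states. The charges are IAO charges and the bond orders are of Wiberg's kind, in the IAO basis, at B3LYP-D3(BJ)/def2-SVP. As for their position on the path, the transition state is central in both members.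

The new bond beside the group comes up now. The bromo member has a C7-O1 distance of 2.02 Å at the transition state of the bromo member. The trifluoromethyl member has a C7-O1 distance of 1.99 Å at the transition state of the trifluoromethyl member.

Turning to the other new bond and to the charges on the reacting atoms, the two members are about the same in the C9-C2 distance, the charge on C9, the charge on C7, the charge on C2 and the charge on O1, all at the transition state.

Where does the step end? Here the reaction energy in electronic energy between the separate, relaxed molecules of the two sides at ωB97M-V/def2-TZVP//B3LYP-D3(BJ)/def2-SVP in the gas phase for the trifluoromethyl member, -31.6 kcal/mol, is lower than that for the bromo member, -30.2 kcal/mol.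

One comparison remains, on the geometries' own footing: the barrier in electronic energy above the separated molecules at B3LYP-D3(BJ)/def2-SVP in the gas phase for the trifluoromethyl member, 17.0 kcal/mol, is lower than that for the bromo member, 19.3 kcal/mol.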